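The forecaster could see the drawn structures, the list of bonds that change, and the method to be used; it could see no energy, no distance and no bond order. The reactants are propyne, `[CH3:9][C:1]#[CH:8]`, and an N-hydroxy formamide, `O=[CH:7][NH:6]O`. The products are an allenyl aldehyde, `O=[CH:7][CH:8]=[C:1]=[CH2:9]`, and hydroxylamine, `O[NH2:6]`. Set side by side, the two drawings differ in six places. C8-C7 forms between the terminal alkyne carbon and the formyl carbon. H9-N6 forms between a methyl hydrogen and the nitrogen. N6-C7 breaks, and C9-H9 breaks. C9-C1 rises to a double bond, and the triple bond C1-C8 is drawn as a double bond in the product. The six reacting atoms H9, C9, C1, C8, C7 and N6 form a ring of six atoms at the transition state.

On the barrier, the forecaster reasoned that the two bonds to be given up are strong ones. It thought the amide carbon-nitrogen bond to be stiffened by delocalisation of the nitrogen lone pair into the carbonyl group. The methyl carbon-hydrogen bond was mistakenly thought to be unactivated, though it is propargylic and weakened by the adjacent triple bond; its hydrogens were thought to be of weak acidity. The forecaster assumed that the hydroxyl group on nitrogen would help the nitrogen to leave. A transfer that spends both of these bonds should, in the forecaster's view, be costly, and the barrier was guessed accordingly.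

On the geometry, the forecaster judged the formyl carbon to be a poor electrophile. The new carbon-carbon contact was therefore expected to be long at the saddle point. The amide bond was expected to be clearly stretched beyond its normal length there. The forecaster pictured making and breaking of bonds as about equally advanced, and it concluded that the transition state would be central.

The energies are electronic energies at B3LYP-D3/TZVP in the gas phase, each side as the set optimised it, each molecule on its own: the energies and the saddle point come from the RGD1 data set, which assigned the saddle point to this reaction with a trained classifier and reports no path followed from it at a DFT level. Ours are the bond orders (Wiberg, IAO basis) and the IAO charges, at B3LYP-D3(BJ)/def2-SVP on the set's geometries.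

The geometry of the saddle point comes before its energy. For the new carbon-carbon bond the optimised structure has a C8-C7 distance of 1.95 Å at the transition state. On this distance, the forecast of 2.15 Å for C8-C7 came out 0.20 Å too long. The amide bond of the formamide appears with an N6-C7 distance of 1.52 Å. The forecast of 1.85 Å for N6-C7 came out 0.33 Å too long. The hydrogen between its two partners is described by a C9-H9 distance of 1.41 Å and an H9-N6 distance of 1.33 Å.

The bond orders describe the same picture in another currency. For the two new bonds, the bond order of C8-C7 at the transition state, 0.46, and that of H9-N6, 0.45, are about the same. For the two bonds to be given up, the bond order of C9-H9 at the transition state, 0.41, is smaller than that of N6-C7, 0.89. The carbon skeleton of propyne shows a bond order of 1.40 for C9-C1 at the transition state and a bond order of 2.32 for C1-C8.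

Each bond order can be set against its values in the reactants and products, which gives a share of change. On the carbon-carbon bond and the amide bond, C8-C7 has made 47% of its change in bond order at the transition state, and N6-C7 has made 30% of its change in bond order. On the hydrogen transfer, C9-H9 has made 57% of its change in bond order, and H9-N6 has made 48% of its change in bond order. Against the amide bond, at the transition state, C8-C7 is further along than N6-C7. The same comparison can be made for the two bonds to hydrogen: at the transition state, C9-H9 is further along than N6-C7, and H9-N6 is further along than N6-C7 at the transition state. Over the whole set, the four forming and breaking bonds have made 45% of their change in bond order on average at the transition state. As to where the saddle point stands between the two sides, the blind forecast that the transition state would be central holds: the saddle point is central.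

The energies remain. Between reactants and products the data set has a 5.0 kcal/mol reaction energy. For the back reaction, allenyl aldehyde plus hydroxylamine, there is a 39.6 kcal/mol reverse barrier above the separate products. In the forward direction the calculation finds a barrier of 44.6 kcal/mol above the separate reactants. Regarding this height, the blind forecast of 48.0 kcal/mol for the barrier came out 3.4 kcal/mol too high.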